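Two bonds have to be made in `COC(=O)[N-:1]/[N+:4](C)=[N:9]/C.N#C[C:2](C#N)=[CH2:8]>>COC(=O)[N:1]1[N:4](C)[N:9](C)[CH2:8][C:2]1(C#N)C#N`: N9-C8 and N1-C2. No bond breaks outright: N9-N4 drops to a single bond, and C8-C2 drops to a single bond.

What does each molecule bring to these changes? The first reactant is built on an open chain of three nitrogens, N1, N4 and N9. N1 carries the formal negative charge and the methoxycarbonyl group. N4 carries the formal positive charge and a methyl group, and a double bond joins it to N9, which carries the second methyl group. In the second reactant, a double bond joins C2 and C8. C2 bears two cyano groups, and C8 is a methylene end with two hydrogens.

Which end meets which? The chain ends in N1 and N9, and the double bond of the second reactant ends in C2 and C8. N9 takes up C8, the methylene end, and N1 takes up C2, the carbon with the two cyano groups.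

What becomes of the formal charges? The product as drawn has none. N1, N4 and N9 are neutral, each with three single bonds. N1 keeps its methoxycarbonyl group, and N4 and N9 each keep their methyl group. C2 keeps both cyano groups and has four bonds and no hydrogen, and C8 remains a methylene group.

What does the product look like as a whole? The drawn product holds one ring of five atoms, running through N1, N4, N9, C8 and C2. Three of these atoms come from the chain and two from the second reactant. Both N9-C8 and N1-C2 form in the same step. The cyano groups and the ester group take no part in the drawn change: no bond of theirs is made or lost.

How high is the barrier on the way to this product?

Energies are electronic, at B3LYP-D3(BJ)/def2-SVP; the barrier is counted from the complex of the two partners; each number in a solvent rests on single points at the gas-phase geometries and is set against the gas phase; 0.5 kcal/mol or less counts as about the same. The calculation gives this step a barrier of 9.9 kcal/mol in the gas phase.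

In the conductor-like model acetonitrile lowers the barrier by 5.2 kcal/mol and toluene lowers it by 2.5 kcal/mol. In SMD acetonitrile lowers the barrier by 5.7 kcal/mol and toluene lowers it by 2.5 kcal/mol. The conductor-like model and SMD lie within 0.5 kcal/mol of each other in the barrier, for each solvent.

The charges are IAO charges. The labelled atoms are N1, N4 and N9 of the nitrogen chain and C2 and C8 of the second reactant, and at them N9-C8 and N1-C2 form, and N9-N4 and C8-C2 each drop to a single bond. At the transition state the labelled atoms bear 0.14 e less charge, signs aside, than at the reactant end of the path. In every 100 steps computed alike whose labelled atoms bear over 0.10 e less charge, signs aside, at the transition state, acetonitrile in the conductor-like model lowers the barrier in 31, raises it in 34 and leaves it about the same in 35: this step belongs to the 31 with the lower barrier; in SMD acetonitrile lowers this step's barrier.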